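What changes when the methyl group in `C=C/C=C/C` is replaced by the nitro group in `C=C/C=C/[N+](=O)[O-]`, with both reacting with the aldehyde `O=CCc1c(F)c(F)c(F)c(F)c1F`?

Start with what the drawings show. The nitro member is `O=[N+]([O-])/[CH:7]=[CH:2]/[CH:1]=[CH2:6].Fc1c(F)c(F)c(C[CH:4]=[O:8])c(F)c1F>>O=[N+]([O-])[C@@H:7]1[CH:2]=[CH:1][CH2:6][C@@H:4](Cc2c(F)c(F)c(F)c(F)c2F)[O:8]1`, and the methyl member is `C/[CH:7]=[CH:2]/[CH:1]=[CH2:6].Fc1c(F)c(F)c(C[CH:4]=[O:8])c(F)c1F>>C[C@@H:7]1[CH:2]=[CH:1][CH2:6][C@@H:4](Cc2c(F)c(F)c(F)c(F)c2F)[O:8]1`. The group that differs sits directly on C7, and C7 is one of the atoms that gains a bond. Its neighbour C2 carries only a hydrogen, and C6 at the other end of the chain is a bare methylene end. On the aldehyde, the carbonyl carbon C4 carries a hydrogen and a methylene group, and that methylene bears the pentafluorophenyl ring. Two bonds form, C6-C4 and C7-O8. C4-O8, C1-C6 and C2-C7 drop to single bonds. C1-C2 rises to a double bond. The product holds a ring of six atoms: O8, C4, C6, C1, C2 and C7.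

What would one expect from these structures alone? The forecaster reasoned that the pentafluorophenyl group would make the carbonyl a reasonable electron acceptor. A methyl group on C7 should act as a mild donor and raise the filled orbital of the diene. A nitro group on C7 should withdraw electrons from the whole diene and lower that orbital. The forecaster concluded that neither partner would then be a good donor. The forecaster expected the methyl member to have the lower barrier. It also guessed a size for the gap.

For all that follows, the level is ωB97M-V/def2-TZVP//B3LYP-D3(BJ)/def2-SVP in the gas phase, the energies are given in electronic energy and a barrier is counted from the separated molecules, unless something else is named. The members are compared by their exo transition states, and the endo ones are left out. The blind forecast that the methyl member would have the lower barrier holds: the barrier in electronic energy above the separated molecules at ωB97M-V/def2-TZVP//B3LYP-D3(BJ)/def2-SVP in the gas phase for the nitro member, 27.4 kcal/mol, is higher than that for the methyl member, 23.3 kcal/mol. As to the size of the gap, the blind forecast of 6.0 kcal/mol for the gap by which the methyl member would lie below the other, both barriers taken in electronic energy above the separated molecules at ωB97M-V/def2-TZVP//B3LYP-D3(BJ)/def2-SVP in the gas phase, came out 1.9 kcal/mol too large, which counts as a hit. In the calculation, the barrier in electronic energy above the separated molecules at ωB97M-V/def2-TZVP//B3LYP-D3(BJ)/def2-SVP in the gas phase of the nitro member lies 4.1 kcal/mol above that of the methyl member. The two members also come with a second pair of barriers: the barrier in electronic energy above the separated molecules at B3LYP-D3(BJ)/def2-SVP in the gas phase for the methyl member, 17.6 kcal/mol, is lower than that for the nitro member, 20.9 kcal/mol.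

Now turn to the two transition states, one bond at a time. Take C7-O8 to begin with, the bond at the atom that carries the group. C7-O8 at the transition state of the nitro member, 1.98 Å, is shorter than that bond at the transition state of the methyl member, 2.07 Å. C6-C4 is the other new bond, at the methylene end of the diene. C6-C4 at the transition state of the nitro member, 2.03 Å, is shorter than that bond at the transition state of the methyl member, 2.08 Å.

How far have the two bonds come? Here by bond order is meant the Wiberg bond order in the IAO basis, at B3LYP-D3(BJ)/def2-SVP. Read in those terms, the two forming bonds have made 39% of their change in bond order on average at the transition state of the methyl member, and the two forming bonds have made 44% of their change in bond order on average at the transition state of the nitro member. Placed along the path, the transition state of the methyl member is early, and the transition state of the nitro member is central.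

How evenly do the two bonds change? The synchronicity at the transition state of the methyl member, 0.84, and that at the transition state of the nitro member, 0.88, are about the same.

Where does the step end? For the finished rings, the reaction energy in electronic energy between the separate, relaxed molecules of the two sides at ωB97M-V/def2-TZVP//B3LYP-D3(BJ)/def2-SVP in the gas phase for the nitro member, -33.4 kcal/mol, is lower than that for the methyl member, -29.7 kcal/mol.

Does the C7-O8 distance at the transition state go along with the barrier in this pair?

In this pair the lower barrier in electronic energy above the separated molecules at ωB97M-V/def2-TZVP//B3LYP-D3(BJ)/def2-SVP in the gas phase goes with the longer C7-O8 distance at the transition state.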